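`CC(=O)c1ccc([C@H:5]2[CH2:1][CH:8]=[N:2]2)cc1`

On C5 of `CC(=O)c1ccc([C@H:5]2[CH2:1][CH:8]=[N:2]2)cc1` sit one hydrogen and a phenyl ring, and that phenyl ring carries an acetyl group para to C5. The molecule contains a four-membered ring of three carbons and one nitrogen, with one double bond in it. The ring atoms run in the sequence C5, C1, C8, N2 and back to C5, which places C1 and N2 next to C5. C1 is a methylene carbon with two hydrogens, C8 bears one hydrogen, and N2 bears neither a hydrogen nor a group. C5 is therefore the one ring atom with a substituent other than hydrogen, and it is a stereocentre as drawn. The step takes one molecule to one molecule: `CC(=O)c1ccc([C@H:5]2[CH2:1][CH:8]=[N:2]2)cc1>>CC(=O)c1ccc(/[CH:5]=[N:2]/[CH:8]=[CH2:1])cc1`. C1-C5 breaks, and the ring opens at that bond. In the same step, C1-C8 rises to a double bond, N2-C5 rises to a double bond, and C8-N2 drops to a single bond. The product, `[CH2:1]=[CH:8]/[N:2]=[CH:5]/c1ccc(C(C)=O)cc1`, is an open chain running C5, N2, C8, C1, with the N2-C8 single bond standing between two double bonds. C5 now stands at one end of this chain and still bears its hydrogen and the phenyl ring. The acetyl group remains para to C5 on that ring and is the same group in both structures. C1 stands at the other end as a terminal methylene group with its two hydrogens, and C8 retains its one hydrogen. N2 still carries no substituent. C5 is a stereocentre in the reactant alone, and the double bond at C5 is drawn in the (E) form, with the phenyl ring and C8 on opposite sides.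

This reaction's class has a card, which rests on 46 reactions of our own computing; each is, as drawn, a four-electron ring opening of a 1-azetine, and has a path that joins its two ends; all of them are computed here along the path that forms the new carbon-nitrogen double bond in the (E) form, and start from a 1-azetine with a group at position 4, the saturated carbon on nitrogen. The level is ωB97M-V/def2-TZVP//B3LYP-D3(BJ)/def2-SVP in the gas phase, the energies are electronic, and a barrier counts from the minimum at the reactant end of the path. From 26.7 kcal/mol to 34.4 kcal/mol run the middle eight tenths of the card's barriers; the median of all is 30.6 kcal/mol. With each member left out in turn, the median of the others misses its barrier by 2.3 kcal/mol on the mean and comes within two kcal/mol for 59% of them. This reaction's own estimate, made without it, is 30.6 kcal/mol. Its calculated barrier is 30.3 kcal/mol. That lies inside the span of the card's middle eight tenths. The estimate missed by 0.3 kcal/mol, too high; that is smaller than the card's mean error of 2.3 kcal/mol. At the saddle point, for C1-C5 the card's middle eight tenths run from 2.06 Å to 2.11 Å, the card's estimate is 2.09 Å, the calculated length 2.10 Å. The saddle point is central, judged by how far the bond changes have come.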